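How much does the barrier of this step depend on the level of theory?

Let us start with the drawing, and only then look at any energy: `C[C:8]#[N+:5][CH2-:4].CCC[C:1](C)=[CH2:3]>>CCC[C@@:1]1(C)[C:8](C)=[N:5][CH2:4][CH2:3]1`. In the left-hand molecule, C8 carries a methyl group and is triply bonded to N5, which bears a formal positive charge. N5 is also bonded to C4, a methylene end with a formal negative charge. In the alkene, C1 carries a methyl group and a propyl chain, while C3 is a methylene end. Two bonds form: C8-C1 and C4-C3. C1-C3 drops to a single bond. The product holds a five-membered ring of C1, C8, N5, C4 and C3. In that ring, C1 bears the methyl group and the propyl chain, and C8 keeps its methyl group and has a double bond to N5.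

As drawn, from left to right, this step is a 1,3-dipolar cycloaddition of a nitrile ylide to an alkene.

The saddle point and the minima on both sides were optimised at B3LYP-D3(BJ)/def2-SVP, and every other level here is a single point on those geometries. That leaves three questions. How high is the barrier at the geometry's own level? What does each other level give for this saddle point? How far does each value stand from the first?

One convention comes before the numbers: what follows is electronic energy at B3LYP-D3(BJ)/def2-SVP in the gas phase, with each barrier counted from the separated molecules, wherever nothing else is named. The step faces a barrier that comes to 6.0 kcal/mol in electronic energy above the separated molecules at B3LYP-D3(BJ)/def2-SVP in the gas phase. Now take the single points, one functional after another. The first shows a barrier that comes to 6.5 kcal/mol in electronic energy above the separated molecules at M06-2X/6-31G(d)//B3LYP-D3(BJ)/def2-SVP in the gas phase. With the second basis set for that same functional, the step has a barrier that comes to 9.3 kcal/mol in electronic energy above the separated molecules at M06-2X/def2-TZVP//B3LYP-D3(BJ)/def2-SVP in the gas phase. Another functional brings a barrier that comes to 8.8 kcal/mol in electronic energy above the separated molecules at ωB97M-V/def2-TZVP//B3LYP-D3(BJ)/def2-SVP in the gas phase. The remaining single point gives a barrier that comes to 8.8 kcal/mol in electronic energy above the separated molecules at ωB97X-D/6-311+G(d,p)//B3LYP-D3(BJ)/def2-SVP in the gas phase.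

Now look at the two ends of the path. The step ends with a -69.6 kcal/mol reaction energy in electronic energy between the separate, relaxed molecules of the two sides at B3LYP-D3(BJ)/def2-SVP in the gas phase. The first two single points give a -80.3 kcal/mol reaction energy in electronic energy between the separate, relaxed molecules of the two sides at M06-2X/6-31G(d)//B3LYP-D3(BJ)/def2-SVP in the gas phase and a -72.9 kcal/mol reaction energy in electronic energy between the separate, relaxed molecules of the two sides at M06-2X/def2-TZVP//B3LYP-D3(BJ)/def2-SVP in the gas phase. The remaining two give a -76.8 kcal/mol reaction energy in electronic energy between the separate, relaxed molecules of the two sides at ωB97M-V/def2-TZVP//B3LYP-D3(BJ)/def2-SVP in the gas phase and a -77.5 kcal/mol reaction energy in electronic energy between the separate, relaxed molecules of the two sides at ωB97X-D/6-311+G(d,p)//B3LYP-D3(BJ)/def2-SVP in the gas phase.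

Back to the saddle point, with each barrier set against the geometry's own level and the levels in the same order. From B3LYP-D3(BJ)/def2-SVP to M06-2X/6-31G(d)//B3LYP-D3(BJ)/def2-SVP the barrier, counted from the separated molecules, moves by 0.5 kcal/mol: the two values count as about the same; both barriers are in electronic energy in the gas phase. Next comes the second basis set. From B3LYP-D3(BJ)/def2-SVP to M06-2X/def2-TZVP//B3LYP-D3(BJ)/def2-SVP the barrier, counted from the separated molecules, rises by 3.3 kcal/mol; both barriers are in electronic energy in the gas phase. Then we turn to the next functional. From B3LYP-D3(BJ)/def2-SVP to ωB97M-V/def2-TZVP//B3LYP-D3(BJ)/def2-SVP the barrier, counted from the separated molecules, rises by 2.8 kcal/mol; both barriers are in electronic energy in the gas phase. One single point remains. From B3LYP-D3(BJ)/def2-SVP to ωB97X-D/6-311+G(d,p)//B3LYP-D3(BJ)/def2-SVP the barrier, counted from the separated molecules, rises by 2.8 kcal/mol; both barriers are in electronic energy in the gas phase.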